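`O[CH:9]=[CH2:3].C=[C:5](C)[C:2](=O)CC`

Four atoms, C9, C3, C2 and C5, form the ring of reacting atoms at the saddle point of this step. The partners are `O[CH:9]=[CH2:3]` and `C=[C:5](C)[C:2](=O)CC`, and the product is `C=[C:5](C)[CH:9](O)[CH2:3][C:2](=O)CC`. In the enol, C9 carries the hydroxyl group and is drawn with a double bond to the methylene carbon C3. In the enone, C2 is the carbonyl carbon, which also bears an ethyl group, and C5 is the neighbouring alkene carbon, which bears a methyl group and a terminal methylene group. In the product the two carbons of the enol stand between C5 and C2. The bonds that must change can be read off directly: C9-C5 forms, C3-C2 forms, C2-C5 breaks, and C9-C3 drops to a single bond. The carbonyl group, the hydroxyl group and the terminal alkene of the enone are drawn alike on both sides of the arrow.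

The saddle point and the minima on both sides of it were optimised at B3LYP-D3(BJ)/def2-SVP in the gas phase; every other level enters as a single point on those structures. Two questions remain open. How high is the barrier for exchanging these four bonds within one step? By how much does that number differ once the energy is evaluated at another level?

A convention comes before any energy: unless something else is named, an energy here is an electronic energy at B3LYP-D3(BJ)/def2-SVP in the gas phase, and a barrier is counted from the separated molecules. At the geometry's own level the calculation finds a barrier in electronic energy above the separated molecules at B3LYP-D3(BJ)/def2-SVP in the gas phase that comes to 57.9 kcal/mol. The same hybrid taken in its plain form yields a barrier in electronic energy above the separated molecules at B3LYP/def2-SVP//B3LYP-D3(BJ)/def2-SVP in the gas phase that comes to 66.2 kcal/mol. The next level on the same structures returns a barrier in electronic energy above the separated molecules at M06-2X/def2-TZVP//B3LYP-D3(BJ)/def2-SVP in the gas phase that comes to 63.5 kcal/mol. The remaining level has a barrier in electronic energy above the separated molecules at ωB97M-V/def2-TZVP//B3LYP-D3(BJ)/def2-SVP in the gas phase that comes to 63.4 kcal/mol.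

The shifts against the geometry's own level come in the same order of levels. In electronic energy in the gas phase, the change from B3LYP-D3(BJ)/def2-SVP to B3LYP/def2-SVP//B3LYP-D3(BJ)/def2-SVP raises the barrier, counted from the separated molecules, by 8.3 kcal/mol. In electronic energy in the gas phase, the change from B3LYP-D3(BJ)/def2-SVP to M06-2X/def2-TZVP//B3LYP-D3(BJ)/def2-SVP raises the barrier, counted from the separated molecules, by 5.6 kcal/mol. In electronic energy in the gas phase, the change from B3LYP-D3(BJ)/def2-SVP to ωB97M-V/def2-TZVP//B3LYP-D3(BJ)/def2-SVP raises the barrier, counted from the separated molecules, by 5.5 kcal/mol.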